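Let us put on the board what has to change: `C[C:6]#[CH:5].CCO[BH:4]OCC>>CCO[B:4](OCC)/[CH:5]=[CH:6]/C`. C5-B4 forms, C6-H4 forms, and B4-H4 breaks. C5-C6, drawn triple on the left, stands double on the right. The step drawn here, read from left to right, is a hydroboration of an alkyne by a free monomeric borane, boron and hydrogen adding to one side over four centres. Partner A is `[CH:5]#[C:6]C`, which bears C5 and C6, and partner B is `CCO[BH:4]OCC`, which bears B4 and H4.

Now the groups around the reacting atoms. C5 carries one hydrogen and C6 carries the methyl group. B4 carries two ethoxy groups besides H4. In the product, the boron group and the methyl group are drawn on opposite sides of C5-C6. H4 has to travel from B4 to C6, and B4 has to reach C5.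

One convention for what comes next: by bond order is meant the Wiberg bond order in the IAO basis, by charge the IAO charge, at B3LYP-D3(BJ)/def2-SVP. That leaves us with several open questions. Does the path pass through an intermediate? Do the two new bonds keep pace with each other, or does one run ahead? What do the two partners pay to reach the saddle point, and how high is it?

We take the shape of the path to begin with. The path runs in one stage, and the saddle point has a single imaginary frequency of 617i cm-1. Which motion carries that mode? C6-H4 makes up 86% of the stretching of the three forming and breaking bonds in the imaginary mode.

Next we look at the geometry. The optimised saddle point has lengths of 1.75 Å for C5-B4 and 1.76 Å for C6-H4 and 1.27 Å for B4-H4 at the transition state. For scale, the ends of the path give C5-B4 measuring 1.56 Å and C6-H4 measuring 1.10 Å at the product end of the path, and B4-H4 measuring 1.21 Å at the reactant end of the path.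

How far has each bond travelled? C5-B4 stands at 56% of its change in bond order at the transition state. In the same structure, C6-H4 stands at 18% of its change in bond order, and B4-H4 stands at 26% of its change in bond order. C5-B4 is further along than C6-H4 at the transition state, and C5-B4 is further along than B4-H4 at the transition state. Where does this structure lie between the two ends? On average the three forming and breaking bonds stand at 34% of their change in bond order at the transition state, and the saddle point is early.

Which pairing of frontier orbitals lies closer? Here, the gap from the HOMO of partner B to the LUMO of partner A at B3LYP-D3(BJ)/def2-SVP, 9.1 eV, is larger than the gap from the HOMO of partner A to the LUMO of partner B at B3LYP-D3(BJ)/def2-SVP, 8.3 eV.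

Now we turn to energies. Here the level is ωB97M-V/def2-TZVP//B3LYP-D3(BJ)/def2-SVP in the gas phase, energies are told in enthalpy and a barrier is measured from the separated molecules, save where something else is named. What does it cost, in electronic energy, to bend each partner into shape? In the calculation, the electronic distortion energy of partner A at B3LYP-D3(BJ)/def2-SVP in the gas phase, 9.5 kcal/mol, is smaller than that of partner B, 40.4 kcal/mol. Next to these costs stands an electronic interaction energy of -18.7 kcal/mol between the two distorted partners at the transition state at B3LYP-D3(BJ)/def2-SVP in the gas phase.

How high is the climb, then? The calculation gives a barrier of 33.2 kcal/mol in enthalpy above the separated molecules at ωB97M-V/def2-TZVP//B3LYP-D3(BJ)/def2-SVP in the gas phase. And where does the step end? The computed balance of the two sides is a reaction energy of -43.3 kcal/mol in enthalpy between the separate, relaxed molecules of the two sides at ωB97M-V/def2-TZVP//B3LYP-D3(BJ)/def2-SVP in the gas phase.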